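What does the step `C[O:6][C:3](N)(N)[CH2:7][CH:9](C)C>>C[O:6][CH2:7][C:3](N)(N)[CH:9](C)C` do to its bonds, and how high is its barrier in the calculation? A carbon-carbon bond forms, a carbon-oxygen bond forms, a carbon-carbon bond breaks and a carbon-oxygen bond breaks: this step and the other members of its class, steps that start from one molecule, taken from two public data sets and computed anew, share this pattern of bonds. Membership goes by the changing bonds and by which of them share an atom, not by what else the molecule bears; the largest member has 10 non-hydrogen atoms. In the reactant `C[O:6][C:3](N)(N)[CH2:7][CH:9](C)C`, C3 is a saturated carbon with four neighbours: the methoxy oxygen O6, two amino groups and the methylene carbon C7. C7 bears two hydrogens and links C3 to C9. C9 is a methine carbon with one hydrogen and two methyl groups. O6 is the sole oxygen, bonded to C3 and to its methyl group. The molecule holds no ring and no multiple bond, and it carries no formal charge. Read along the chain, the reacting atoms run O6, C3, C7, C9. Two bonds break: C3-O6 breaks, and C9-C7 breaks. Two bonds form: C7-O6 forms between atoms that are both bonded to C3 in the reactant, and C3-C9 forms between atoms that are both bonded to C7 in the reactant. At the saddle point, C3, O6, C7 and C9 form a ring of four atoms. In the product `C[O:6][CH2:7][C:3](N)(N)[CH:9](C)C`, the methoxy group stands on C7, and C3 bears the two amino groups, C7 and C9, with no oxygen on it. Geometries from B3LYP-D3(BJ)/def2-SVP; on them electronic energies in the gas phase, barriers from the minimum at the reactant end of the path. This step's barrier is 84.0 kcal/mol at B3LYP-D3(BJ)/def2-SVP and 90.1 kcal/mol at ωB97M-V/def2-TZVP: it moves by +6.1 kcal/mol. That move has a median of +4.9 kcal/mol in its class (95 steps computed alike) and runs from +1.5 kcal/mol to +8.1 kcal/mol in eight of ten: this step lies inside that span. What carries over to a next step computed alike is the barrier at B3LYP-D3(BJ)/def2-SVP plus the class's median, with an allowance of 3.4 kcal/mol, as an estimate of the barrier at ωB97M-V/def2-TZVP: eight of ten or more of the counted steps lay inside. With nothing added this step's barriers at B3LYP-D3(BJ)/def2-SVP and at ωB97M-V/def2-TZVP lie 6.1 kcal/mol apart; the class's median added gives a sum of 88.9 kcal/mol, 1.2 kcal/mol away: within the allowance. The 95 steps counted include this step.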